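Start with what hangs on the reacting carbons. `[CH2:9]=[CH:8]/[CH:5]=[CH:7]/C1CC1` carries a cyclopropyl ring on C7, at one end of its two double bonds, and C9 at the other end is a bare methylene. `C/[CH:6]=[CH:1]/[N+](=O)[O-]` carries a methyl group on C6 and a nitro group on C1. The reaction as drawn is `C1CC1/[CH:7]=[CH:5]/[CH:8]=[CH2:9].C/[CH:6]=[CH:1]/[N+](=O)[O-]>>C[C@H:6]1[C@@H:7](C2CC2)[CH:5]=[CH:8][CH2:9][C@@H:1]1[N+](=O)[O-]`. As drawn, from left to right, this step is a Diels-Alder reaction. Two bonds form, C9-C1 and C7-C6. C5-C7, C9-C8 and C1-C6 each drop to a single bond, and C8-C5 rises to a double bond. The ring in the drawn product has six atoms, and the nitro, methyl and cyclopropyl groups all stay on it. The calculation follows the exo path.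

The forecaster reasoned that the nitro group would pull the barrier down. The forecaster expected the methyl on C6 and the cyclopropyl on C7 to add some cost at the bond between those two carbons. The forecaster reasoned that trading two pi bonds for two sigma bonds should pay strongly in energy. It expected the substituents around the new ring to reduce that gain somewhat.

To put figures on this step, the level is ωB97M-V/def2-TZVP//B3LYP-D3(BJ)/def2-SVP in the gas phase, the energies are given in electronic energy and a barrier is counted from the separated molecules, unless something else is named. On that footing the calculation arrives at a 16.4 kcal/mol barrier at ωB97M-V/def2-TZVP//B3LYP-D3(BJ)/def2-SVP in the gas phase, in electronic energy, above the separated molecules. On the barrier, the blind forecast of 20.0 kcal/mol for the barrier in electronic energy above the separated molecules at ωB97M-V/def2-TZVP//B3LYP-D3(BJ)/def2-SVP in the gas phase came out 3.6 kcal/mol too high.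

The same saddle point can be quoted in other kinds of energy. Zero-point energy is the vibrational energy that a molecule keeps even at absolute zero. With that term included, the calculation has an 18.6 kcal/mol barrier at ωB97M-V/def2-TZVP//B3LYP-D3(BJ)/def2-SVP in the gas phase, in electronic energy with zero-point energy, above the separated molecules. Next comes a 17.6 kcal/mol barrier at ωB97M-V/def2-TZVP//B3LYP-D3(BJ)/def2-SVP in the gas phase, in enthalpy, above the separated molecules. The move to free energy gives a 32.7 kcal/mol barrier at ωB97M-V/def2-TZVP//B3LYP-D3(BJ)/def2-SVP in the gas phase, in free energy (harmonic, 1 atm), above the separated molecules. Treating the low modes differently gives a 33.1 kcal/mol barrier at ωB97M-V/def2-TZVP//B3LYP-D3(BJ)/def2-SVP in the gas phase, in free energy (low modes after Grimme, 1 atm), above the separated molecules. The standard state comes in next, with a 30.8 kcal/mol barrier at ωB97M-V/def2-TZVP//B3LYP-D3(BJ)/def2-SVP in the gas phase, in free energy (harmonic, 1 M), above the separated molecules. That standard state and the low-mode treatment in one number leave a 31.2 kcal/mol barrier at ωB97M-V/def2-TZVP//B3LYP-D3(BJ)/def2-SVP in the gas phase, in free energy (low modes after Grimme, 1 M), above the separated molecules.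

Now keep the geometries and change the level. The barrier in electronic energy above the separated molecules in the gas phase, always with the saddle point and the minima on both sides as optimised at B3LYP-D3(BJ)/def2-SVP, comes to 10.1 kcal/mol at B3LYP-D3(BJ)/def2-SVP, 9.7 kcal/mol at B3LYP-D3(BJ)/6-31G(d), 14.6 kcal/mol at B3LYP-D3(BJ)/def2-TZVP, 11.4 kcal/mol at M06-2X/6-31G(d) and 16.4 kcal/mol at ωB97M-V/def2-TZVP. Three of these can be held against the geometry's own level. First, set against B3LYP-D3(BJ)/def2-SVP, B3LYP-D3(BJ)/6-31G(d)//B3LYP-D3(BJ)/def2-SVP moves the barrier, counted from the separated molecules, by 0.4 kcal/mol: the two values count as about the same; both barriers are in electronic energy in the gas phase. Next, set against B3LYP-D3(BJ)/def2-SVP, B3LYP-D3(BJ)/def2-TZVP//B3LYP-D3(BJ)/def2-SVP raises the barrier, counted from the separated molecules, by 4.5 kcal/mol; both barriers are in electronic energy in the gas phase. Finally, set against B3LYP-D3(BJ)/def2-SVP, M06-2X/6-31G(d)//B3LYP-D3(BJ)/def2-SVP raises the barrier, counted from the separated molecules, by 1.3 kcal/mol; both barriers are in electronic energy in the gas phase.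

That leaves the place where the step ends up. The path closes with a -37.6 kcal/mol reaction energy at ωB97M-V/def2-TZVP//B3LYP-D3(BJ)/def2-SVP in the gas phase, in electronic energy, between the minima at the two ends of the path. The geometry's own level has a -31.9 kcal/mol reaction energy at B3LYP-D3(BJ)/def2-SVP in the gas phase, in electronic energy, between the minima at the two ends of the path. The free molecules give a -46.1 kcal/mol reaction energy at ωB97M-V/def2-TZVP//B3LYP-D3(BJ)/def2-SVP in the gas phase, in electronic energy, between the separate, relaxed molecules of the two sides. The blind forecast of -34.0 kcal/mol for the reaction energy in electronic energy between the separate, relaxed molecules of the two sides at ωB97M-V/def2-TZVP//B3LYP-D3(BJ)/def2-SVP in the gas phase came out 12.1 kcal/mol too high.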